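`C/[N+:1]([CH2-:5])=[CH:9]/C.COC[N:2]=[CH2:8]`

Both reactions use the same imine, `[CH2:8]=[N:2]COC`, in which N2 carries a methoxymethyl group and C8 is the methylene end. Both use the same dipole skeleton as well: N1 bears a methyl group, C5 is the methylene end on N1, and C9 is drawn double-bonded to N1. In each reaction two bonds form, C9-C8 and C5-N2, and a ring of five atoms closes, while C8-N2 and N1-C9 each drop to a single bond. The methyl member, drawn whole, is `C/[N+:1]([CH2-:5])=[CH:9]/C.COC[N:2]=[CH2:8]>>COC[N:2]1[CH2:5][N:1](C)[C@@H:9](C)[CH2:8]1`.

What differs is the group on C9. The methyl member has a methyl group there; the acetyl member has an acetyl group, as in `[CH2-:5]/[N+:1](C)=[CH:9]\[C:6](C)=O`. C9 is itself a reacting atom, one end of the new bond C9-C8, and the group sits directly on it.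

What does this one exchange do to the barrier? The energies here need a convention: unless something else is named, an energy here is an electronic energy at ωB97M-V/def2-TZVP on geometries from B3LYP-D3(BJ)/def2-SVP in the gas phase and a barrier is counted from the separated molecules. In the calculation, from the acetyl member to the methyl member the barrier in electronic energy above the separated molecules at ωB97M-V/def2-TZVP//B3LYP-D3(BJ)/def2-SVP in the gas phase goes down by 2.2 kcal/mol, from 1.4 kcal/mol to -0.8 kcal/mol.

What do the two transition states look like? The group stands on C9. The next bond to ask about is C9-C8, and the optimised structures have it that C9-C8 at the transition state of the acetyl member, 2.50 Å, is longer than that bond at the transition state of the methyl member, 2.24 Å.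

Does the exchange at C9 reach the other new bond, at the opposite end of the dipole? For that bond, C5-N2 at the transition state of the acetyl member, 1.99 Å, is shorter than that bond at the transition state of the methyl member, 2.47 Å.

How far have the new bonds come in terms of bond order? Here the bond orders are of Wiberg's kind, in the IAO basis, at B3LYP-D3(BJ)/def2-SVP. On this measure, the mean share of their change in bond order that the two forming bonds have made at the transition state of the acetyl member, 33%, is larger than that at the transition state of the methyl member, 26%. Within the acetyl member, at the transition state of the acetyl member, C9-C8 is less advanced than C5-N2.

How evenly do the two bonds change? The computed answer is that the synchronicity at the transition state of the acetyl member, 0.75, and that at the transition state of the methyl member, 0.75, are about the same.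

Where on the path do these structures lie? Here the transition state is early in both members.

Where does each step end? For the closed rings, the reaction energy in electronic energy between the separate, relaxed molecules of the two sides at ωB97M-V/def2-TZVP//B3LYP-D3(BJ)/def2-SVP in the gas phase for the methyl member, -64.1 kcal/mol, is lower than that for the acetyl member, -49.0 kcal/mol.

Back at the barriers, the barrier in electronic energy above the separated molecules at B3LYP-D3(BJ)/def2-SVP in the gas phase for the acetyl member, -2.2 kcal/mol, is higher than that for the methyl member, -4.6 kcal/mol.

Which way does the barrier go with the C5-N2 distance at the transition state?

In this pair the lower barrier in electronic energy above the separated molecules at ωB97M-V/def2-TZVP//B3LYP-D3(BJ)/def2-SVP in the gas phase goes with the longer C5-N2 distance at the transition state.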